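`FC(F)(F)c1cccc([C:7]2=[CH:4][CH2:8][C:6](=[O:9])[CH2:1]2)c1`

Let's begin with the bonds. Two have to break, C8-C6 and C1-C6, and they are the two ring bonds of the carbonyl carbon C6. You can read this off the reactant `[O:9]=[C:6]1[CH2:8][CH:4]=[C:7](c2cccc(C(F)(F)F)c2)[CH2:1]1`: a five-membered ring of C1, C6, C8, C4 and C7, with O9 on C6 and, on C7, an aryl ring with its trifluoromethyl group. Does a bond form between atoms that were apart? None does. C6 leaves with O9 as carbon monoxide, and C6-O9 rises to a triple bond. And what stays behind? A chain of C8, C4, C7 and C1, in which C8-C4 rises to a double bond, C7-C1 rises to a double bond and C4-C7 drops to a single bond, which gives the diene `C=CC(=C)c1cccc(C(F)(F)F)c1`.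

As drawn, from left to right, this step is a cheletropic loss of carbon monoxide from a cyclic ketone to a diene.

The saddle point and the minima on both sides were optimised at B3LYP-D3(BJ)/def2-SVP, and every other level you meet in this case is a single point on those geometries. So what is open? Which of C8-C6 and C1-C6 gives way first? How high is the barrier, and how far does that number differ from level to level?

Barriers are counted from the reactant at its lowest located minimum; unless something else is named they are given in electronic energy, in the gas phase, at B3LYP-D3(BJ)/def2-SVP.

Take the shifts first, beginning with the other basis set. Set against B3LYP-D3(BJ)/def2-SVP, B3LYP-D3(BJ)/def2-TZVP//B3LYP-D3(BJ)/def2-SVP lowers the barrier, counted from the reactant at its lowest located minimum, by 4.0 kcal/mol, both in electronic energy in the gas phase. Now the other functional, on the basis set of the geometry's own level: set against B3LYP-D3(BJ)/def2-SVP, ωB97X-D/def2-SVP//B3LYP-D3(BJ)/def2-SVP raises the barrier, counted from the reactant at its lowest located minimum, by 8.1 kcal/mol, both in electronic energy in the gas phase. And with the other functional on the other basis set, set against B3LYP-D3(BJ)/def2-SVP, ωB97X-D/def2-TZVP//B3LYP-D3(BJ)/def2-SVP raises the barrier, counted from the reactant at its lowest located minimum, by 4.0 kcal/mol, both in electronic energy in the gas phase.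

How high, then, is the barrier itself? With the saddle point and the minima on both sides kept as optimised at B3LYP-D3(BJ)/def2-SVP, the barrier in electronic energy above the reactant at its lowest located minimum in the gas phase comes to 54.6 kcal/mol at B3LYP-D3(BJ)/def2-SVP, 50.6 kcal/mol at B3LYP-D3(BJ)/def2-TZVP, 62.7 kcal/mol at ωB97X-D/def2-SVP and 58.6 kcal/mol at ωB97X-D/def2-TZVP.

Now look at the two ends of the step, the reactant on one side and `[C-]#[O+]` with the diene on the other. The calculation arrives at a reaction energy in electronic energy between the separate, relaxed molecules of the two sides at B3LYP-D3(BJ)/def2-SVP in the gas phase that comes to 31.9 kcal/mol. Beside it stands a reaction energy in electronic energy between the separate, relaxed molecules of the two sides at B3LYP-D3(BJ)/def2-TZVP//B3LYP-D3(BJ)/def2-SVP in the gas phase that comes to 25.2 kcal/mol. Then comes a reaction energy in electronic energy between the separate, relaxed molecules of the two sides at ωB97X-D/def2-SVP//B3LYP-D3(BJ)/def2-SVP in the gas phase that comes to 35.7 kcal/mol. The set closes with a reaction energy in electronic energy between the separate, relaxed molecules of the two sides at ωB97X-D/def2-TZVP//B3LYP-D3(BJ)/def2-SVP in the gas phase that comes to 29.4 kcal/mol.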